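What is the barrier of the step `Brc1ccc([C:4]([CH:5]=[CH2:9])=[N+:6]=[N-:8])cc1>>Brc1ccc([C:4]2=[CH:5][CH2:9][N:8]=[N:6]2)cc1`, given that one saddle point can be quoted as several numbers?

C9-N8 is the bond that has to be made, joining the terminal nitrogen of the diazo group to the terminal methylene carbon. C5-C4 rises to a double bond. C9-C5 drops to a single bond, and so does C4-N6. Nothing leaves the molecule: reactant and product are isomers, and the bromophenyl ring on C4 stays as it is. The product holds a new five-membered ring of three carbons and two nitrogens. The step drawn here, read from left to right, is a 1,5-electrocyclisation of a vinyldiazo compound to a 3H-pyrazole.

How high does the saddle point of this step stand above the reactant? How far does that height move from one kind of energy to the next? And where does the step end?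

What follows is electronic energy at ωB97M-V/def2-TZVP on geometries from B3LYP-D3(BJ)/def2-SVP in the gas phase wherever nothing else is named, with each barrier counted from the reactant at its lowest located minimum. This saddle point carries a barrier in electronic energy above the reactant at its lowest located minimum at ωB97M-V/def2-TZVP//B3LYP-D3(BJ)/def2-SVP in the gas phase that comes to 24.6 kcal/mol. That is the bare number, and the ladder of energies starts from it.

Zero-point motion is the first thing to bring in, and it leads to a barrier in electronic energy with zero-point energy above the reactant at its lowest located minimum at ωB97M-V/def2-TZVP//B3LYP-D3(BJ)/def2-SVP in the gas phase that comes to 23.8 kcal/mol. The enthalpy of activation is the enthalpy of the saddle point minus that of the reactant: the bare electronic difference corrected for zero-point motion and for thermal motion. For this quantity the calculation has a barrier in enthalpy above the reactant at its lowest located minimum at ωB97M-V/def2-TZVP//B3LYP-D3(BJ)/def2-SVP in the gas phase that comes to 23.0 kcal/mol.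

Free energy is the next kind of energy on the ladder, and the harmonic treatment of the vibrations yields a barrier in free energy (harmonic, 1 atm) above the reactant at its lowest located minimum at ωB97M-V/def2-TZVP//B3LYP-D3(BJ)/def2-SVP in the gas phase that comes to 24.8 kcal/mol. The choice of standard state remains open within that treatment, and the other choice comes with a barrier in free energy (harmonic, 1 M) above the reactant at its lowest located minimum at ωB97M-V/def2-TZVP//B3LYP-D3(BJ)/def2-SVP in the gas phase that comes to 24.8 kcal/mol. Handling the low modes separately brings a barrier in free energy (low modes after Grimme, 1 atm) above the reactant at its lowest located minimum at ωB97M-V/def2-TZVP//B3LYP-D3(BJ)/def2-SVP in the gas phase that comes to 24.6 kcal/mol. In the other standard state, that handling ends at a barrier in free energy (low modes after Grimme, 1 M) above the reactant at its lowest located minimum at ωB97M-V/def2-TZVP//B3LYP-D3(BJ)/def2-SVP in the gas phase that comes to 24.6 kcal/mol. Each of these numbers belongs to one and the same saddle point, and each is a correct answer once its kind of energy is named.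

What remains is where the step leads. The step has a reaction energy of -15.6 kcal/mol in electronic energy between the minima at the two ends of the path at ωB97M-V/def2-TZVP//B3LYP-D3(BJ)/def2-SVP in the gas phase. It also has a reaction energy of -8.8 kcal/mol in electronic energy between the minima at the two ends of the path at B3LYP-D3(BJ)/def2-SVP in the gas phase.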